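Student: How high is the barrier when `[H]/N=C/C(C)=C\O` falls apart into `C#CC` and `[H]/N=C/O`, and what does the transition state look like?

Tutor: Let us begin with somebody who saw only the drawings and had to guess. The forecaster thought at once of a four-membered ring of reacting atoms that comes apart into two pieces. It reasoned that such a fragmentation should be electronically unfavourable. The forecaster argued that the lone pairs on oxygen could give some relief, and it held that the nitrogen-bearing carbon would be receptive to the incoming oxygen. Even so, the forecaster judged that cleaving two bonds against a single new one should be costly, and it expected a barrier of the kind it associated with four-centre fragmentations. For the geometry, the forecaster pictured both breaking bonds as stretched, and it expected the carbon-carbon bond to be stretched further than the carbon-oxygen bond. The forecaster concluded that the transition state would be central.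

Now the structures themselves, with labels: `[H]/N=[CH:7]/[C:2](C)=[CH:5]\[OH:6]>>C[C:2]#[CH:5].[H]/N=[CH:7]/[OH:6]`. In the reactant O6 is the hydroxyl oxygen on C5, C5 is doubly bonded to C2, and C2 carries a methyl group and the imine carbon C7. In the products O6 is bonded to C7. C7-O6 forms, C2-C7 breaks and C5-O6 breaks. The atoms C7, C2, C5 and O6 make up the ring of four at the saddle point.

The calculation gives a saddle point with C7-O6 at 1.54 Å and C2-C7 at 1.73 Å and C5-O6 at 1.91 Å at the transition state. To ask how far each bond has changed we need a definition: charges are IAO charges and bond orders are Wiberg bond orders in the IAO basis, at B3LYP-D3(BJ)/def2-SVP on the data set's geometries. On the two breaking bonds, the bond order of C2-C7 at the transition state, 0.62, is larger than that of C5-O6, 0.40. The calculation also gives a bond order of 0.75 for C7-O6 at the transition state and a bond order of 2.13 for C2-C5. On how far each has come: C7-O6 has made 67% of its change in bond order, and C5-O6 has made 65% of its change in bond order. For the carbon-carbon bond, C2-C7 has made 44% of its change in bond order. Over the set, the three forming and breaking bonds have made 59% of their change in bond order on average.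

Then the energies, and a convention for them: barriers are counted from the reactant as the data set optimised it on its own; unless something else is named they are given in electronic energy, in the gas phase, at B3LYP-D3/TZVP. The energies are the RGD1 data set's own, at B3LYP-D3/TZVP; the set assigned the saddle point to this reaction with a trained classifier and reports no path followed from it at a DFT level; bond orders and charges are ours, at B3LYP-D3(BJ)/def2-SVP on the data set's geometries. For the fragmentation the calculation gives a 90.4 kcal/mol barrier in electronic energy at B3LYP-D3/TZVP in the gas phase (above the reactant as the data set optimised it on its own). Between the two sides it gives a reaction energy of 30.8 kcal/mol in electronic energy at B3LYP-D3/TZVP in the gas phase (between the molecules of the two sides, each as the data set optimised it on its own). For the back reaction it gives a reverse barrier of 59.6 kcal/mol in electronic energy at B3LYP-D3/TZVP in the gas phase (above the separate products, each as the data set optimised it on its own).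

Now the verdicts, item by item. On the barrier: the blind forecast of 55.0 kcal/mol for the barrier in electronic energy at B3LYP-D3/TZVP in the gas phase (above the reactant as the data set optimised it on its own) came out 35.4 kcal/mol too low. On the carbon-carbon bond: the blind forecast of 2.05 Å for C2-C7 at the transition state came out 0.32 Å too long. On the carbon-oxygen bond that is cleaved: the forecast of 1.95 Å for C5-O6 came out 0.04 Å too long, which counts as a hit. On the position of the saddle point: the blind forecast that the transition state would be central holds: this is a central transition state.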